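On the page stands one reaction, with labels on the atoms that take part: `CS(=O)(=O)[C:5]([CH:4]=[CH2:7])=[CH2:9].C[C:6](C(=O)C(F)(F)F)=[CH2:2]>>CS(=O)(=O)[C:5]1=[CH:4][CH2:7][CH2:2][C@@:6](C)(C(=O)C(F)(F)F)[CH2:9]1`. The forecaster thought at once that both molecules were short of electrons. The step drawn here, read from left to right, is a Diels-Alder reaction. Partner A is `[CH2:7]=[CH:4][C:5](=[CH2:9])S(C)(=O)=O`, which bears C4, C5, C7 and C9, and partner B is `[CH2:2]=[C:6](C)C(=O)C(F)(F)F`, which bears C2 and C6.

A sceptic starts with what the drawing alone settles. In partner A, C5 carries the methylsulfonyl group, C4 sits next to it, and C7 and C9 are the two methylene ends. In partner B, C2 is a methylene end, while C6 carries a methyl group and the trifluoroacetyl group. C7-C2 forms and C9-C6 forms, the drawn product is a ring of six carbons, and its one carbon-carbon double bond stands at C4-C5. The drawing leaves three things open: how high the barrier stands, how long the two forming bonds are at the saddle point, and where on the path that saddle point lies. For each of these, somebody without a computer has only reasoning to go on.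

The forecaster reasoned that the sulfonyl group would drain density from partner A. That loss should remove the usual advantage of a rich partner meeting a poor one, even with the strong acceptor on partner B. A quaternary centre at C6 should cost extra as well. The forecaster argued that a bimolecular saddle point counted from separated molecules would be expensive too. For the bonds, the forecaster reasoned that the ketone would make C2 the more electrophilic end. C7-C2 should therefore form ahead of C9-C6 and be rather short at the saddle point. The hindered C6 was thought to trail, and C9-C6 should stay long. The forecaster concluded that the saddle point would lie early on the path, because one bond would be barely begun.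

How high, then? What follows is free energy (harmonic, 1 atm) at ωB97M-V/def2-TZVP on geometries from B3LYP-D3(BJ)/def2-SVP in the gas phase, with each barrier counted from the separated molecules, wherever nothing else is named. A sceptic asks first what the electronic energy alone offers, and the calculation has a barrier of 4.2 kcal/mol above the separated molecules, in electronic energy at B3LYP-D3(BJ)/def2-SVP in the gas phase. Does a surrounding medium move that number? The barrier, counted from the separated molecules, moves by 0.3 kcal/mol on the way from the gas phase into the SMD (solvation model based on density) continuum model of toluene, at B3LYP-D3(BJ)/def2-SVP, in electronic energy: the two values count as about the same. The barrier, counted from the separated molecules, falls by 1.2 kcal/mol on the way from the gas phase into the SMD (solvation model based on density) continuum model of acetonitrile, at B3LYP-D3(BJ)/def2-SVP, in electronic energy. How much does the free-energy barrier depend on the method chosen? One set of structures, the saddle point and the minima on both sides as optimised at B3LYP-D3(BJ)/def2-SVP, gives a barrier in free energy (harmonic, 1 atm) above the separated molecules in the gas phase of 19.9 kcal/mol at B3LYP-D3(BJ)/def2-SVP, 26.1 kcal/mol at B3LYP-D3(BJ)/def2-TZVP, 18.9 kcal/mol at PBE0-D3(BJ)/def2-SVP, 26.8 kcal/mol at ωB97X-D/6-311+G(d,p) and 29.3 kcal/mol at ωB97M-V/def2-TZVP. The blind forecast of 28.0 kcal/mol for the barrier in free energy (harmonic, 1 atm) above the separated molecules at ωB97M-V/def2-TZVP//B3LYP-D3(BJ)/def2-SVP in the gas phase came out 1.3 kcal/mol too low, which counts as a hit. The step as a whole comes with a reaction energy of -29.1 kcal/mol between the separate, relaxed molecules of the two sides, in free energy (harmonic, 1 atm) at ωB97M-V/def2-TZVP//B3LYP-D3(BJ)/def2-SVP in the gas phase.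

What does the saddle point look like? The optimised structure has a single imaginary frequency of 457i cm-1. Across the gap that closes at C2, the structure shows C7-C2 measuring 2.00 Å at the transition state. The forecast of 2.10 Å for C7-C2 came out 0.10 Å too long, which counts as a hit. At the C6 end stands C9-C6 measuring 2.92 Å. The forecast of 2.60 Å for C9-C6 came out 0.32 Å too short. For comparison, the path ends with C7-C2 measuring 1.54 Å at the product end of the path and C9-C6 measuring 1.55 Å.

What does reaching that geometry cost each molecule? The electronic distortion energy of partner A at B3LYP-D3(BJ)/def2-SVP in the gas phase, 14.6 kcal/mol, and that of partner B, 13.7 kcal/mol, are about the same. The answering term is an electronic interaction energy of -24.0 kcal/mol between the two distorted partners at the transition state at B3LYP-D3(BJ)/def2-SVP in the gas phase.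

Which way does charge flow? Two orbital gaps bear on that question. The gap from the HOMO of partner B to the LUMO of partner A at B3LYP-D3(BJ)/def2-SVP, 6.1 eV, is larger than the gap from the HOMO of partner A to the LUMO of partner B at B3LYP-D3(BJ)/def2-SVP, 4.9 eV. By bond order is meant the Wiberg bond order in the IAO basis, by charge the IAO charge, at B3LYP-D3(BJ)/def2-SVP. Partner A has given up 0.15 e of charge at the transition state, and partner B has taken up 0.15 e of charge at the transition state.

There remains the question of where the saddle point lies. Does the change run in one movement or in pieces? Along the path the bonds change in one stage. Bond orders put figures on the two forming bonds: the structure has C7-C2 with a bond order of 0.49 at the transition state and C9-C6 with a bond order of 0.12. As for progress, C7-C2 has covered 48% of the way to its product bond order, and C9-C6 has covered 12% of the way to its product bond order. And the motion across the saddle point? Of the stretching of the two forming bonds in the imaginary mode, C7-C2 makes up 95%. On average the two forming bonds stand at 30% of their change in bond order at the transition state. The blind forecast that the transition state would be early holds: the saddle point is early.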